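The reactant `C[Si](C)(C)O[C@@H:8]1[CH2:6][O:2][C:5]1=O` is a four-membered lactone whose ring runs through C8, C6, O2 and C5. A trimethylsiloxy group and a hydrogen sit on C8, next to the carbonyl carbon C5, and C6 is a methylene joined to the ring oxygen O2. The fragmentation breaks the C8-C6 bond and the O2-C5 bond. C8-C5 rises to a double bond, and C6-O2 rises to a double bond. The products are the ketene `C[Si](C)(C)OC=C=O` and formaldehyde `C=O`.

The forecaster reasoned that two sigma bonds would be traded for two pi bonds, one of them in a high-energy ketene. It thought that opening the small ring would repay some of this cost. The forecaster mistakenly held that the siloxy group on C8 should stabilise the ketene through conjugation, whereas such an oxygen substituent destabilises a ketene. On that premise, it expected the conjugation to lower the reaction energy. The C8-C6 bond should stretch first and leave a polarised transition state. The forecaster expected the O2-C5 bond to give way later. It judged that such a transition state would lie below a synchronous one. It reasoned that two strong bonds would still have to stretch in the gas phase with no solvent to stabilise the separating charge.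

What does the calculation give for this step? Energies are given in electronic energy at ωB97M-V/def2-TZVP//B3LYP-D3(BJ)/def2-SVP in the gas phase, unless something else is named, and a barrier is counted from the reactant at its lowest located minimum. The saddle point lies at a 59.7 kcal/mol barrier in electronic energy above the reactant at its lowest located minimum at ωB97M-V/def2-TZVP//B3LYP-D3(BJ)/def2-SVP in the gas phase. The blind forecast of 50.0 kcal/mol for the barrier in electronic energy above the reactant at its lowest located minimum at ωB97M-V/def2-TZVP//B3LYP-D3(BJ)/def2-SVP in the gas phase came out 9.7 kcal/mol too low. For the two separated products, the calculation arrives at a reaction energy of 46.8 kcal/mol in electronic energy between the separate, relaxed molecules of the two sides at ωB97M-V/def2-TZVP//B3LYP-D3(BJ)/def2-SVP in the gas phase. As for the overall balance of the step, the blind forecast of 24.0 kcal/mol for the reaction energy in electronic energy between the separate, relaxed molecules of the two sides at ωB97M-V/def2-TZVP//B3LYP-D3(BJ)/def2-SVP in the gas phase came out 22.8 kcal/mol too low.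

From where is this climb counted? The minimum at the reactant end of the path is a starting point of its own, and from it the count gives a 59.7 kcal/mol barrier in electronic energy above the minimum at the reactant end of the path at ωB97M-V/def2-TZVP//B3LYP-D3(BJ)/def2-SVP in the gas phase.

How far does the quoted barrier depend on the method? The structures can stay fixed while the method changes. Keeping the structures of the saddle point and of the minima on both sides as B3LYP-D3(BJ)/def2-SVP gave them, the barrier in electronic energy above the reactant at its lowest located minimum in the gas phase is 53.7 kcal/mol at B3LYP-D3(BJ)/def2-SVP, 54.8 kcal/mol at B3LYP/6-31G(d), 50.4 kcal/mol at B3LYP-D3(BJ)/def2-TZVP, 60.6 kcal/mol at ωB97X-D/def2-TZVP and 59.7 kcal/mol at ωB97M-V/def2-TZVP. Each shift can then be read against the level that supplied the geometries. In the first comparison, set against B3LYP-D3(BJ)/def2-SVP, B3LYP/6-31G(d)//B3LYP-D3(BJ)/def2-SVP raises the barrier, counted from the reactant at its lowest located minimum, by 1.1 kcal/mol, both in electronic energy in the gas phase. In the second, set against B3LYP-D3(BJ)/def2-SVP, B3LYP-D3(BJ)/def2-TZVP//B3LYP-D3(BJ)/def2-SVP lowers the barrier, counted from the reactant at its lowest located minimum, by 3.3 kcal/mol, both in electronic energy in the gas phase. In a third comparison, set against B3LYP-D3(BJ)/def2-SVP, ωB97X-D/def2-TZVP//B3LYP-D3(BJ)/def2-SVP raises the barrier, counted from the reactant at its lowest located minimum, by 6.8 kcal/mol, both in electronic energy in the gas phase.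

Two solvents enter last, each through two continuum models. For the first solvent, going from the gas phase to a conductor-like polarizable continuum model of acetonitrile at B3LYP-D3(BJ)/def2-SVP, in electronic energy, moves the barrier, counted from the reactant at its lowest located minimum, by 0.3 kcal/mol, which counts as about the same. With the second model of that solvent, going from the gas phase to the SMD (solvation model based on density) continuum model of acetonitrile at B3LYP-D3(BJ)/def2-SVP, in electronic energy, raises the barrier, counted from the reactant at its lowest located minimum, by 1.2 kcal/mol. For the other solvent, going from the gas phase to a conductor-like polarizable continuum model of toluene at B3LYP-D3(BJ)/def2-SVP, in electronic energy, moves the barrier, counted from the reactant at its lowest located minimum, by 0.2 kcal/mol, which counts as about the same. The second model of that solvent completes the comparison: going from the gas phase to the SMD (solvation model based on density) continuum model of toluene at B3LYP-D3(BJ)/def2-SVP, in electronic energy, raises the barrier, counted from the reactant at its lowest located minimum, by 1.2 kcal/mol.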